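The ring of atoms in which the bonds change can be traced through the labels of the reaction as drawn: `C[C:8](C)=[S+:3][O-:5].C[C:7]#[C:9]c1cccc(C#N)c1>>C[C:8]1(C)[S:3][O:5][C:9](c2cccc(C#N)c2)=[C:7]1C`. As drawn, from left to right, this step is a 1,3-dipolar cycloaddition of a sulfine (a thiocarbonyl oxide) to an alkyne. At the saddle point the reacting atoms form a ring of five atoms, running C8, S3, O5, C9, C7 and back to C8. The sulfine `C[C:8](C)=[S+:3][O-:5]` supplies three of them as a short chain: C8 carries two methyl groups and is double-bonded to S3, and S3 bears O5. As drawn, S3 carries a formal positive charge, O5 carries a formal negative charge, and C8 has no formal charge. The two ends of this chain are C8 and O5. The alkyne `C[C:7]#[C:9]c1cccc(C#N)c1` supplies the other two ring atoms, C7 and C9, joined by a triple bond. C7 bears a methyl group, and C9 bears a phenyl ring with a cyano group meta to the alkyne. Each alkyne carbon thus carries a carbon substituent, and neither bears hydrogen. The cyano group stands outside the reacting atoms and is drawn unchanged on both sides. Two bonds form in this step. C8-C7 joins the sulfine carbon to the methyl-bearing alkyne carbon, and O5-C9 joins the oxygen to the aryl-bearing alkyne carbon. C8-S3 drops to a single bond, and C7-C9 drops to a double bond. The product `C[C:7]1=[C:9](c2cccc(C#N)c2)[O:5][S:3][C:8]1(C)C` is a neutral ring compound in which C8 is a saturated carbon bearing its two methyl groups, and S3 and O5 are ring neighbours. In this class two molecules meet at the saddle point; level, geometries and harmonic frequencies: B3LYP-D3(BJ)/def2-SVP, gas phase; both barriers count from the separated molecules. Zero-point energy is what a molecule's vibrations keep at absolute zero; a barrier takes in its change from starting point to saddle point. A correction of +1.1 kcal/mol leads from 16.0 kcal/mol in electronic energy to 17.1 kcal/mol with zero-point energy. 615 reactions counted for the class: a median correction of +1.0 kcal/mol, four in five between +0.7 kcal/mol and +1.3 kcal/mol. For a further reaction of the class: its electronic barrier plus 1.0 kcal/mol, margin 0.3 kcal/mol: enough in at least four of five counted reactions. Here: 17.0 kcal/mol by the sum, 17.1 kcal/mol by the calculation: 0.1 kcal/mol apart, inside the margin. The def2-SVP basis is too small for the bonds of oxidised sulfur. With the geometries unchanged, a better level, ωB97M-V/def2-TZVP, gives this step an electronic barrier of 26.0 kcal/mol.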